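Three drawn bonds have to change in `C[N+:2](C)(C)[N-:1][C:9](=[O:4])[C:3]1(C=O)CC1>>C[N:2](C)C.O=C[C:3]1([N:1]=[C:9]=[O:4])CC1`: C3-N1 forms, C3-C9 breaks and N1-N2 breaks. C9-N1 rises to a double bond. As drawn, from left to right, this step is a Curtius-type rearrangement of an N-acyl aminimide, the carbon group passing from the acyl carbon to nitrogen as the tertiary amine leaves. In the reactant, N2 carries a formal positive charge and three methyl groups. N1, bonded to it, carries a formal negative charge and the acyl carbon C9. C3 is a ring atom, bears the aldehyde group and is bonded to C9. The ring of the reactant has three members. One product is the amine `C[N:2](C)C`, which holds N2. The other, `[O:4]=[C:9]=[N:1][C:3]1(C=O)CC1`, keeps the ring and the aldehyde group, and in it C3 is bonded to N1, which is doubly bonded to C9.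

How high does the saddle point of this step stand? And how does that height depend on the kind of energy chosen and on the point from which the count begins?

What follows is electronic energy at ωB97M-V/def2-TZVP on geometries from B3LYP-D3(BJ)/def2-SVP in the gas phase, with each barrier counted from the reactant at its lowest located minimum, wherever nothing else is named. The calculation gives the step a barrier of 41.3 kcal/mol above the reactant at its lowest located minimum, in electronic energy at ωB97M-V/def2-TZVP//B3LYP-D3(BJ)/def2-SVP in the gas phase. That figure is the bare electronic energy, the start of a ladder of kinds of energy. The next rung brings in the vibrations at their zero point, and the step then has a barrier of 37.1 kcal/mol above the reactant at its lowest located minimum, in electronic energy with zero-point energy at ωB97M-V/def2-TZVP//B3LYP-D3(BJ)/def2-SVP in the gas phase. Enthalpy is the kind after that, with a barrier of 38.1 kcal/mol above the reactant at its lowest located minimum, in enthalpy at ωB97M-V/def2-TZVP//B3LYP-D3(BJ)/def2-SVP in the gas phase. The harmonic treatment of free energy comes to a barrier of 35.1 kcal/mol above the reactant at its lowest located minimum, in free energy (harmonic, 1 atm) at ωB97M-V/def2-TZVP//B3LYP-D3(BJ)/def2-SVP in the gas phase.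

The treatment of low modes after Grimme gives each vibration an entropy between that of a harmonic oscillator and that of a free rotor, closer to the rotor the softer the vibration, while zero-point energy and enthalpy stay harmonic. Treated this way, the step has a barrier of 35.6 kcal/mol above the reactant at its lowest located minimum, in free energy (low modes after Grimme, 1 atm) at ωB97M-V/def2-TZVP//B3LYP-D3(BJ)/def2-SVP in the gas phase. The standard state is the last rung. With the other standard state, the harmonic treatment has a barrier of 35.1 kcal/mol above the reactant at its lowest located minimum, in free energy (harmonic, 1 M) at ωB97M-V/def2-TZVP//B3LYP-D3(BJ)/def2-SVP in the gas phase. Its counterpart for the low modes is a barrier of 35.6 kcal/mol above the reactant at its lowest located minimum, in free energy (low modes after Grimme, 1 M) at ωB97M-V/def2-TZVP//B3LYP-D3(BJ)/def2-SVP in the gas phase.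

From where is the barrier counted? Every value so far starts from the reactant at its lowest located minimum. The path of this step begins at a minimum of its own, the one at the reactant end. Counted from that point, the step has a barrier of 41.3 kcal/mol above the minimum at the reactant end of the path, in electronic energy at ωB97M-V/def2-TZVP//B3LYP-D3(BJ)/def2-SVP in the gas phase.

Where does the step lead? The step has a reaction energy of -24.4 kcal/mol between the minima at the two ends of the path, in electronic energy at B3LYP-D3(BJ)/def2-SVP in the gas phase. The step shows a reaction energy of -19.0 kcal/mol between the minima at the two ends of the path, in electronic energy at ωB97M-V/def2-TZVP//B3LYP-D3(BJ)/def2-SVP in the gas phase.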